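`C=C(C)[C:3](O)=[O:8].N[CH:2]([OH:5])[CH3:4]`

Bonds made and broken here run between C2, C3, C4, O5, O8 and H5 in `C=C(C)[C:3](O)=[O:8].N[CH:2]([OH:5])[CH3:4]>>N[CH:2]=[O:5].C=C(C)[C:3](O)([OH:8])[CH3:4]`. Sorted by what happens to the bonds, this step stands with steps that start from two molecules, from a public data set, recomputed alike, in which likewise a carbon-carbon bond forms, a hydrogen-oxygen bond forms, a carbon-carbon bond breaks, a hydrogen-oxygen bond breaks, a carbon-oxygen single bond becomes a double bond and a carbon-oxygen double bond becomes a single bond. Membership goes by the changing bonds and by which of them share an atom, not by what else the molecules bear; the largest member has 10 non-hydrogen atoms. The first molecule is methacrylic acid. C3 is its carboxyl carbon, with a double bond to O8, a hydroxyl group, and a bond to the alkene carbon that carries a methyl group and a methylene end. In the partner, C2 bears an amino group, one hydrogen, the oxygen O5 with H5 on it, and the methyl carbon C4. Both molecules are drawn neutral. Two bonds form, C4-C3 and H5-O8, and two break, C2-C4 and O5-H5. The methyl carbon C4 changes partner, from C2 to C3, and H5 changes partner, from O5 to O8. C2-O5 rises to a double bond and C3-O8 drops to a single bond. At the saddle point the reacting atoms form a ring of six atoms: C2, C4, C3, O8, H5 and O5. One product is formamide, in which C2 bears the amino group, its hydrogen and the double bond to O5. In the other product, C3 now bears the methyl group C4 and two hydroxyl groups, one of them new, and it keeps its bond to the alkene carbon. Electronic energies in the gas phase, barriers from the separated molecules; both levels on geometries from B3LYP-D3(BJ)/def2-SVP. At B3LYP-D3(BJ)/def2-SVP this step's barrier is 57.3 kcal/mol, at ωB97M-V/def2-TZVP 69.3 kcal/mol: a move by +12.0 kcal/mol. The 119 steps of its class computed alike show +9.9 kcal/mol in the median for that change, eight of ten between +7.4 kcal/mol and +12.7 kcal/mol: this step lies inside that span. The barrier at B3LYP-D3(BJ)/def2-SVP with the class's median added came within 2.8 kcal/mol of the barrier at ωB97M-V/def2-TZVP in eight of ten or more of these steps: allow for as much on a next step of the class. This step's own two misses: 12.0 kcal/mol with nothing added, 2.1 kcal/mol with the median added (67.2 kcal/mol against 69.3 kcal/mol); the second is within the allowance. This step is one of the 119 steps counted.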